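What exactly is drawn? `Cc1cccc(C)c1OC[C@H](C)[N@H+:6](Cc1ccc2c(c1)C(C)(C)N(O)C2(C)C)[C@:5](Oc1ccccc1)(OC(C)(C)C)[O-:1].c1[nH:10][c:8](ccc1)=[O:2]>>CC1(c2c(C(C)(C)N1O)ccc(C[N:6]([C@@:5]([OH:1])(OC(C)(C)C)Oc1ccccc1)[C@H](COc1c(C)cccc1C)C)c2)C.[n:10]1cccc[c:8]1[OH:2]`

Faced with these structures, the forecaster thought of the pyridone as a two-point shuttle. A sceptic reads the drawing before accepting that picture. In the substrate, N6 carries H6 and a positive formal charge, and O1 on C5 carries a negative one. C5 also bears a phenoxy and a tert-butoxy group. In the pyridone, H10 stands on N10 and O2 is doubly bonded to C8. In the products, O1 carries the former H10 and O2 carries the former H6, and neither N6 nor O1 bears a formal charge. O1-H10 and H6-O2 form, while N6-H6 and N10-H10 break.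

As drawn, the step is a proton relay by way of 2-pyridone that turns a zwitterionic tetrahedral adduct into the neutral one.

What has to be known now is the height of the barrier and the lengths of N10-H10 and H6-O2 in the transition structure.

The forecaster reasoned that the reactant in the gas phase was strongly charge-separated. Neutralising those charges should release a great deal of energy even after paying for the hydroxypyridine tautomer, which the forecaster mistook for the less favourable one, though in the gas phase it is slightly more stable than the pyridone. The forecaster concluded that so downhill a step should have a low barrier. The forecaster judged O1 a very strong base and N6 an acidified centre, so both transfers should be pushed forward. The forecaster reasoned that the alkoxide would pull H10 first and stretch N10-H10 well beyond its normal length. It reasoned that the developing pyridonate character would then make O2 basic enough to draw H6 from N6. The forecaster expected H6-O2 to be long but clearly forming at the transition state.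

What stands behind the numbers that can test this? OrbMol v2 (a neural network potential) supplied both geometries and energies. Energies are gas-phase electronic energy, counted from the reactant-side minimum; at the reactant end the molecules form one complex.

How high is the saddle point? The calculation shows a 7.1 kcal/mol barrier. The blind guess of 2.5 kcal/mol for the barrier turned out 4.6 kcal/mol too low. The start is one located arrangement of the partners, in one conformer, which need not be the lowest.

What is the energy balance of the step? Here the computed value is a reaction energy of 0.2 kcal/mol from the first minimum to the last, with the products still together as one complex. At this level, and between these minima, the guess of a strongly downhill step did not hold.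

Now the bonds to the two protons. The bond orders are Wiberg values, computed with GFN2-xTB.

What happens at N10? The optimised structures have an N10-H10 distance of 1.04 Å at the path's start and N10-H10 measuring 1.53 Å in the transition structure. The guess of 1.35 Å for N10-H10 proved 0.18 Å too short.

How far has O1 taken up H10? The computation gives O1-H10 of length 1.06 Å at the transition state and O1-H10 measuring 1.00 Å at the product end of the path. Two bond orders speak to the same question: an O1-H10 bond order of 0.65 at the transition state and an N10-H10 bond order of 0.20.

What of H6 at N6? The computed structures show N6-H6 measuring 1.04 Å at the start of the path and N6-H6 measuring 1.16 Å at the transition state. N10-H10 at the saddle point, 1.53 Å, is longer than N6-H6, 1.16 Å. The bond orders for this proton are an N6-H6 bond order of 0.59 at the saddle point and an H6-O2 bond order of 0.29.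

The carbon-oxygen bonds at C5 and C8 have numbers too: a C5-O1 bond order of 1.08 and an O2-C8 bond order of 1.35.

What remains is the length of H6-O2. The optimised geometries give an H6-O2 distance of 1.38 Å at the saddle and H6-O2 measuring 0.99 Å at the product end. The blind forecast of 1.40 Å for H6-O2 in the transition state came out 0.02 Å too long. The potential aims to copy ωB97M-V/def2-TZVPD. A shift fitted to DFT on related steps lowered the energy of the saddle point by three tenths of a kcal/mol. Zero-point energy is missing from the electronic energies, and a hydrogen moves in this step.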